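Question: what does "the barrier" of the loss of carbon monoxide from `[O:9]=[C:2]1[C@H:4]2CC[C@@H:7]1[CH:1]=[C:3]2OC(F)(F)F` mean, and which numbers can be quoted for it?

Read the drawn structure. The carbonyl carbon C2, with its oxygen O9, is a one-atom bridge between the bridgeheads C7 and C4. C3 bears the trifluoromethoxy group and is double-bonded to C1; C1 is joined to C7, and C3 to C4. In the step, written `FC(F)(F)O[C:3]1=[CH:1][C@H:7]2CC[C@@H:4]1[C:2]2=[O:9]>>[O+:9]#[C-:2].FC(F)(F)O[C:3]1=[CH:4]CC[CH:7]=[CH:1]1`, C7-C2 breaks and C4-C2 breaks. C2 and O9 leave as `[C-]#[O+]`, and the remaining ring is the diene `FC(F)(F)OC1=CCCC=C1`.

The forecaster reasoned that the alkene across from the bridge would let the electrons of the two stretching bonds pass smoothly into a new diene. It thought that the pinched bridge would relax on the way to the saddle point, so the climb should cost less than a plain fragmentation of two bonds. The forecaster expected only a slight effect of the trifluoromethoxy group on the climb. For the balance of the step, it reasoned that a very stable small molecule and a conjugated diene would outweigh the bonds given up, so the step should release energy.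

The convention comes before any energy: barriers are counted from the reactant at its lowest located minimum; unless something else is named they are given in electronic energy, in the gas phase, at ωB97M-V/def2-TZVP//B3LYP-D3(BJ)/def2-SVP. For the saddle point the calculation gives a barrier of 36.8 kcal/mol in electronic energy above the reactant at its lowest located minimum at ωB97M-V/def2-TZVP//B3LYP-D3(BJ)/def2-SVP in the gas phase. On the height of the climb: the blind forecast of 29.0 kcal/mol for the barrier in electronic energy above the reactant at its lowest located minimum at ωB97M-V/def2-TZVP//B3LYP-D3(BJ)/def2-SVP in the gas phase came out 7.8 kcal/mol too low. The two sides of the step are set apart by a reaction energy in electronic energy between the separate, relaxed molecules of the two sides at ωB97M-V/def2-TZVP//B3LYP-D3(BJ)/def2-SVP in the gas phase that comes to 6.1 kcal/mol. The blind forecast of -24.0 kcal/mol for the reaction energy in electronic energy between the separate, relaxed molecules of the two sides at ωB97M-V/def2-TZVP//B3LYP-D3(BJ)/def2-SVP in the gas phase came out 30.1 kcal/mol too low.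

Now the kind of energy. With the vibrational ground level counted in, the same saddle point has a barrier of 34.3 kcal/mol in electronic energy with zero-point energy above the reactant at its lowest located minimum at ωB97M-V/def2-TZVP//B3LYP-D3(BJ)/def2-SVP in the gas phase. The enthalpy of activation is the difference in enthalpy between the saddle point and the reactant, thermal contributions included. Here it is a barrier of 34.7 kcal/mol in enthalpy above the reactant at its lowest located minimum at ωB97M-V/def2-TZVP//B3LYP-D3(BJ)/def2-SVP in the gas phase. The next kind yields a barrier of 33.4 kcal/mol in free energy (harmonic, 1 atm) above the reactant at its lowest located minimum at ωB97M-V/def2-TZVP//B3LYP-D3(BJ)/def2-SVP in the gas phase. Treating the low modes differently leaves a barrier of 33.6 kcal/mol in free energy (low modes after Grimme, 1 atm) above the reactant at its lowest located minimum at ωB97M-V/def2-TZVP//B3LYP-D3(BJ)/def2-SVP in the gas phase. At the other standard state one finds a barrier of 33.4 kcal/mol in free energy (harmonic, 1 M) above the reactant at its lowest located minimum at ωB97M-V/def2-TZVP//B3LYP-D3(BJ)/def2-SVP in the gas phase.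

Next the level of theory: with the saddle point and the minima on both sides kept as optimised at B3LYP-D3(BJ)/def2-SVP, the barrier in electronic energy above the reactant at its lowest located minimum in the gas phase comes to 32.9 kcal/mol at B3LYP-D3(BJ)/def2-SVP, 30.0 kcal/mol at B3LYP-D3(BJ)/def2-TZVP, 40.8 kcal/mol at ωB97X-D/def2-SVP, 38.4 kcal/mol at ωB97X-D/def2-TZVP and 36.8 kcal/mol at ωB97M-V/def2-TZVP. Against the level of the geometry, set against B3LYP-D3(BJ)/def2-SVP, B3LYP-D3(BJ)/def2-TZVP//B3LYP-D3(BJ)/def2-SVP lowers the barrier, counted from the reactant at its lowest located minimum, by 2.9 kcal/mol, both in electronic energy in the gas phase. In the other functional, set against B3LYP-D3(BJ)/def2-SVP, ωB97X-D/def2-SVP//B3LYP-D3(BJ)/def2-SVP raises the barrier, counted from the reactant at its lowest located minimum, by 7.9 kcal/mol, both in electronic energy in the gas phase, and set against B3LYP-D3(BJ)/def2-SVP, ωB97X-D/def2-TZVP//B3LYP-D3(BJ)/def2-SVP raises the barrier, counted from the reactant at its lowest located minimum, by 5.5 kcal/mol, both in electronic energy in the gas phase.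

The medium closes the answer. For toluene, going from the gas phase to a conductor-like polarizable continuum model of toluene at B3LYP-D3(BJ)/def2-SVP, in electronic energy, moves the barrier, counted from the reactant at its lowest located minimum, by 0.8 kcal/mol, which counts as about the same, while going from the gas phase to the SMD (solvation model based on density) continuum model of toluene at B3LYP-D3(BJ)/def2-SVP, in electronic energy, raises the barrier, counted from the reactant at its lowest located minimum, by 2.0 kcal/mol. For acetonitrile, going from the gas phase to a conductor-like polarizable continuum model of acetonitrile at B3LYP-D3(BJ)/def2-SVP, in electronic energy, raises the barrier, counted from the reactant at its lowest located minimum, by 1.5 kcal/mol, and going from the gas phase to the SMD (solvation model based on density) continuum model of acetonitrile at B3LYP-D3(BJ)/def2-SVP, in electronic energy, raises the barrier, counted from the reactant at its lowest located minimum, by 2.6 kcal/mol.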